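Let us begin with what the forecaster had in front of it: the structures, the bonds that change, the level and the medium, and none of the calculation's numbers. We write the step on the board: `CO[B:2](OC)[C:7](C)(C)[C:5](C(F)(F)F)=[O:3]>>CO[B:2](OC)[O:3][C:5](C(F)(F)F)=[C:7](C)C`. The step drawn here, read from left to right, is a 1,3-shift of boron from carbon to oxygen in an alpha-boryl ketone.

We read the left side. B2 carries two methoxy groups and is bonded to C7. C7 bears two methyl groups and is joined to C5. C5 carries the trifluoromethyl group and is double-bonded to O3. On the right, B2 is bonded to O3, and C5 and C7 share a double bond. So B2-O3 forms and B2-C7 breaks, C5-O3 drops to a single bond, and C7-C5 rises to a double bond.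

The forecaster pictured O3 bending toward the empty p orbital on boron during the stretch of B2-C7. The forecaster mistakenly reasoned that the trifluoromethyl group would make O3 eager to donate into boron, when in fact this electron-withdrawing group makes O3 a poorer donor. The forecaster judged the tertiary carbon-boron bond to be comparatively weak. The forecaster argued that the two methoxy groups should reduce the Lewis acidity of boron and raise the barrier. The forecaster expected the new boron-oxygen bond to make the step clearly downhill. The forecaster concluded that a downhill step with a modestly acidic boron should reach an early transition state. That would mean a moderate stretch in B2-C7 and a long B2-O3. The forecaster guessed a length for each of these two bonds and a figure for the barrier.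

Now we turn to the calculation. The optimised saddle point has a single imaginary frequency of 446i cm-1. We take the breaking bond next. The reactant has B2-C7 at 1.61 Å at the reactant end of the path, and the saddle point has B2-C7 at 1.90 Å at the transition state. The forecast of 1.88 Å for B2-C7 turned out 0.02 Å too short, which counts as a hit.

We move to the oxygen side of the board. The product holds B2-O3 at 1.38 Å at the product end of the path, and the saddle point holds B2-O3 at 1.63 Å at the transition state. The forecast of 1.72 Å for B2-O3 turned out 0.09 Å too long, which counts as a hit.

Next come the bond orders. The charges are IAO charges and the bond orders are of Wiberg's kind, in the IAO basis, at B3LYP-D3(BJ)/def2-SVP. How far have the bonds come at the saddle point? Here we read a B2-O3 bond order of 0.59 at the transition state and a B2-C7 bond order of 0.50. In the carbon-carbon-oxygen part of the molecule we write down a C7-C5 bond order of 1.25 and a C5-O3 bond order of 1.42. In terms of progress, B2-O3 has made 57% of its change in bond order, and B2-C7 has made 44% of its change in bond order. The two forming and breaking bonds have made 50% of their change in bond order on average, with a synchronicity of 0.87 at the transition state. The blind forecast that the transition state would be early does not hold: this is a central transition state. Along the path the bonds change in one stage.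

That leaves the energies. Unless the sentence names something else, read every energy as free energy (harmonic, 1 M) at PBE0-D3(BJ)/def2-TZVP on geometries from B3LYP-D3(BJ)/def2-SVP in the gas phase and every barrier as measured from the minimum at the reactant end of the path. The step comes with a reaction energy of -20.1 kcal/mol at PBE0-D3(BJ)/def2-TZVP//B3LYP-D3(BJ)/def2-SVP in the gas phase, in free energy (harmonic, 1 M), between the minima at the two ends of the path. The climb to the saddle point comes out as a 25.4 kcal/mol barrier at PBE0-D3(BJ)/def2-TZVP//B3LYP-D3(BJ)/def2-SVP in the gas phase, in free energy (harmonic, 1 M), above the minimum at the reactant end of the path. The blind forecast of 19.0 kcal/mol for the barrier in free energy (harmonic, 1 M) above the minimum at the reactant end of the path at PBE0-D3(BJ)/def2-TZVP//B3LYP-D3(BJ)/def2-SVP in the gas phase turned out 6.4 kcal/mol too low.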